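Bonds to make and break in `CC(C)(C)[C:2]#[N+:9][CH-:8]/[C:3](C)=[N:7]/C>>CC(C)(C)[c:2]1[n:7](C)[c:3](C)[cH:8][n:9]1`: C2-N7 is the one new bond, and the drawing breaks none.

As drawn, from left to right, this step is a ring closure of a C-imidoyl nitrile ylide to an imidazole.

The reactant is an open chain with no ring in it. Reading along the chain, C2 is triple-bonded to N9, and N9 carries the formal plus charge. N9 is joined to C8, a carbon with one hydrogen and the formal minus charge. C8 is joined to C3, and C3 is double-bonded to N7. C2 carries a tert-butyl group, while C3 and N7 each carry a methyl group.

The product is a neutral imidazole with a five-membered ring and no formal charges. Its ring atoms run C2, N7, C3, C8, N9 and back to C2, and the new C2-N7 bond closes the ring. N9 carries no substituent. In one Kekulé drawing of the ring, C3-N7 drops to a single bond and C8-C3 rises to a double bond. C2-N9 is triple in the chain and double in that drawing.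

The comparison is of electronic energies in the gas phase; by reaction energy is meant the difference between the reactant and the product, each at its lowest located minimum; both levels are run on one set of geometries, from B3LYP-D3(BJ)/def2-SVP.

This step's reaction energy reads -57.6 kcal/mol at B3LYP-D3(BJ)/def2-SVP and -54.1 kcal/mol at B3LYP-D3(BJ)/def2-TZVP, a shift of +3.5 kcal/mol.

Among the 43 steps counted for this class, the same change of level shifts the reaction energy by +3.0 kcal/mol in the median, by +2.6 kcal/mol to +3.6 kcal/mol in eight of ten; among those counted, this step lies inside that span.

With a further step of this class in hand, the class's rule gives its reaction energy at B3LYP-D3(BJ)/def2-TZVP as the one at B3LYP-D3(BJ)/def2-SVP plus 3.0 kcal/mol, with a margin of 0.6 kcal/mol (how far the span above reaches from its median); such a margin covers the move from one level to the other and says nothing of the error left at the second.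

On this step: -57.6 kcal/mol plus 3.0 kcal/mol gives -54.6 kcal/mol, where B3LYP-D3(BJ)/def2-TZVP gives -54.1 kcal/mol; the difference, 0.5 kcal/mol, is inside the margin. With the geometries unchanged, a better level, ωB97M-V/def2-TZVP, gives this step a reaction energy of -63.8 kcal/mol.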